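`C[CH2:6][CH:9]=O.O=C[CH2:3]O`

Three carbons react here: C9 is an aldehyde carbon, C6 is the methylene carbon beside it, and C3 is a carbon bearing a formyl group and a hydroxyl group: `C[CH2:6][CH:9]=O.O=C[CH2:3]O>>O=C[CH:3](O)[CH:9]=O.C[CH3:6]`. The bonds that change in this step: a carbon-carbon bond forms, a carbon-hydrogen bond forms, a carbon-carbon bond breaks and a carbon-hydrogen bond breaks; the members of its class, steps that start from two molecules, drawn from a public data set and recomputed here, share this pattern. In the steps of one class the same bonds change and the same ones share an atom; the members have at most 10 non-hydrogen atoms.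

One partner, `C[CH2:6][CH:9]=O`, is propanal: C9 carries the carbonyl oxygen and one hydrogen, and C6 carries two hydrogens and a methyl group. The other partner, `O=C[CH2:3]O`, is glycolaldehyde, and its C3 carries two hydrogens, one of which is H3. Two bonds break: C9-C6, which joins the formyl carbon of propanal to its ethyl remainder, and C3-H3 in glycolaldehyde. Two bonds form between the partners: C9-C3 forms, which places the formyl group of propanal on C3, and H3-C6 forms, which gives the hydrogen from C3 to the methylene carbon. At the saddle point the reacting atoms form a ring of four atoms, running C3, H3, C6, C9. The products are `O=C[CH:3](O)[CH:9]=O`, in which C3 now bears two formyl groups, the hydroxyl group and one hydrogen, and `C[CH3:6]`, ethane, in which C6 now bears three hydrogens beside its methyl group.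

Gas phase, electronic energies, barriers from the separated molecules; the geometries come from B3LYP-D3(BJ)/def2-SVP. At B3LYP-D3(BJ)/def2-SVP this step's barrier is 71.7 kcal/mol, at ωB97M-V/def2-TZVP 80.0 kcal/mol: a move by +8.3 kcal/mol. Eight of ten of the 86 steps of its class computed alike show a move between +4.0 kcal/mol and +8.3 kcal/mol, with a median of +5.7 kcal/mol: this step lies at the upper edge of that span. What carries over to a next step computed alike is the barrier at B3LYP-D3(BJ)/def2-SVP plus the class's median, with an allowance of 2.6 kcal/mol, as an estimate of the barrier at ωB97M-V/def2-TZVP: the sum lay that near in eight of ten or more of the steps counted. If nothing is added, this step's barrier at B3LYP-D3(BJ)/def2-SVP is 8.3 kcal/mol off the one at ωB97M-V/def2-TZVP; the class's median added gives a sum of 77.4 kcal/mol, 2.6 kcal/mol away: within the allowance. This step is itself among the 86 steps counted.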